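The bonds that form and break are read from this step: `[Au+:5]<-1(<-[C:3]2N(C=CN2C(C)C)C(C)C)<-[C:1](#[C:6]1c1c([OH:7])c(cc2O[C@H]3[C@H](COc4c3ccc(c4)OC)c21)[O:4]C)C>>[Au:5](<-[C:3]1N(C(C)C)C=CN1C(C)C)[c:6]1c2c3c(O[C@H]4[C@@H]3COc3c4ccc(c3)OC)cc(c2[oH+:7][c:1]1C)[O:4]C`. By the drawing, C1-O7 forms while Au5-C1 breaks. A neural network potential named OrbMol v2 yielded both energies and geometries. At the start Au5 holds a diisopropyl imidazolylidene carbene. The same gold atom carries the alkyne C6-C1 side-on, with a methyl group on C1 and an aryl ring on C6. An ortho position of that ring bears the hydroxyl group O7-H7, and the next ring carbon bears the methoxy group with O4. What happens here is the attack of an ortho heteroatom on an aryl alkyne bound to gold. At the end O7 belongs to a new five-membered ring with C1 and C6 and still carries H7, while Au5 sits on C6 and keeps its carbene.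

The drawing leaves several questions open. How far has O7 travelled towards C1 at the saddle, and how much of the contact between gold and C1 remains? At the saddle point C1-O7 is 1.85 Å, at the end 1.56 Å. Au5-C1 goes from 2.23 Å through 2.96 Å in the transition structure to 3.05 Å. Does the gold atom slip along the alkyne? At the start the angle Au5-C6-C1 is 75°, at the saddle point 122°, at the end 128°. At the start Au5-C6 is 2.20 Å, at the transition state 2.07 Å, at the end 2.05 Å. What becomes of the alkyne itself? At the transition state C6-C1 is 1.29 Å; it is 1.23 Å at the start and 1.32 Å at the end. What does the carbene axis do? The angle C3-Au5-C6 is 176° both at the transition state and at the end. Does H7 keep its contact with the methoxy oxygen? The contact H7···O4 comes to 2.6 Å at the saddle, against 2.1 Å at the start and 2.7 Å at the end.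

What does the step cost in energy? OrbMol v2 approximates ωB97M-V/def2-TZVPD, and a small network trained at this level on similar steps corrected its electronic energies. The complex is a singly charged cation, taken without a counterion. Barriers count from the first minimum, in gas-phase electronic energy. The step crosses a 19.8 kcal/mol barrier. The barrier rests on one starting conformer. The second minimum sits 17.8 kcal/mol above the first. How firmly does the end point hold against return? The electronic energies hold no zero-point energy. Counting zero-point energy, less than one kcal/mol is left of the reverse barrier. One barrier of the step, forward or back, is near the error of the method. The remaining steps of the cycle were not computed.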